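Question: in the reaction `N#CC[N:5]=[N+:1]=[N-:8].CO/[CH:3]=[CH:2]/C>>CO[C@H:3]1[N:8]=[N:1][N:5](CC#N)[C@@H:2]1C`, is it the central nitrogen of the azide group whose charge changes most on the way to the transition state?

Answer. As drawn, an azide that bears a cyanomethyl group meets an alkene that bears a methoxy group and a methyl group, and a ring of five atoms closes. Two bonds form: N5-C2 and N8-C3.

In the names used below, partner A is `N#CC[N:5]=[N+:1]=[N-:8]`, which bears N1, N5 and N8, and partner B is `C/[CH:2]=[CH:3]/OC`, which bears C2 and C3. In the calculation, the reactant end of the path is one complex in which the two partners lie side by side.

Atom by atom, the IAO charge, at B3LYP-D3(BJ)/def2-SVP, in e at the reactant end of the path, then at the transition state, then at the product end: N5 -0.28, -0.22, -0.09; N1 0.34, 0.17, -0.02; N8 -0.16, -0.19, -0.23; C2 -0.19, -0.10, -0.04; C3 0.04, 0.06, 0.16. N1 is the central nitrogen of the azide group, drawn with a positive formal charge between N5 and N8, and on the way to the transition state N1 has become more negative by 0.17 e: the largest such shift among the labelled atoms.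

Again reactant end, transition state, product end of the path: the Wiberg orders (IAO basis, at B3LYP-D3(BJ)/def2-SVP) of the bonds that change: N5-C2 0.00, 0.31, 0.95; N8-C3 0.00, 0.33, 0.96; N5-N1 1.51, 1.38, 1.17; C2-C3 1.84, 1.47, 0.97; N1-N8 2.33, 2.07, 1.78. N5 is the azide nitrogen that holds the cyanomethyl group and N8 is the terminal one; C2 is the alkene carbon with the methyl group and C3 the one with the methoxy group. Of the two new bonds between these atoms, none of the bonds that form or break is clearly ahead at the transition state: each has gone through 32% to 34% of its change in bond order. The synchronicity at the transition state is 0.97: it is counted only over the bonds that form or break (N5-C2 and N8-C3), not over those that only change their order, and 1 would mean that all of them have gone through the same share of their change in bond order. The azide group of partner A and the double bond C2-C3 of partner B both change shape on the way: to reach its shape at the transition state partner A needs 23.2 kcal/mol of electronic energy and partner B 10.2 kcal/mol at B3LYP-D3(BJ)/def2-SVP in the gas phase: the larger part of the distortion is partner A's. Between the azide group and the alkene carbons the calculation finds an electronic interaction energy of -18.6 kcal/mol between the two distorted partners at the transition state at B3LYP-D3(BJ)/def2-SVP in the gas phase. The Wiberg orders of an atom's own changing bonds, summed at the reactant end of the path, then at the transition state, then at the product end: N1 (N5-N1 and N1-N8): 3.84, 3.45, 2.95, with a value at the transition state that is neither its lowest nor its highest by as much as 0.10.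

For the closure of the ring through N5-C2 and N8-C3 the computed result is a barrier of 21.8 kcal/mol in electronic energy above the separated molecules at ωB97M-V/def2-TZVP//B3LYP-D3(BJ)/def2-SVP in the gas phase.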